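Read as drawn, the reactant `[H]/N=[C:2](\C)[C:1](C)(N)[CH:3]=[C:9]=O` carries four different neighbours on the quaternary carbon C1: a methyl group, an amino group, the imine carbon C2, and C3, the inner carbon of a ketene unit whose carbonyl carbon is C9. C2 itself bears a methyl group and the imine nitrogen. In the product `[H]/N=[C:2](\C)[C:9](=O)/[CH:3]=[C:1](\C)N` the imine carbon sits on C9, which has become a ketone carbon, and C1 keeps its methyl and amino groups at one terminus of a double bond to C3. Two bonds are exchanged between the two drawings: C2-C1 breaks and C9-C2 forms. Alongside them, C9-C3 drops to a single bond and C1-C3 rises to a double bond. The four atoms C1, C3, C9 and C2 make up a four-membered ring at the transition state, so the imine carbon changes partners within one three-carbon unit.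

What would one anticipate from these structures alone? The forecaster reasoned that the lone pair of the amino group could feed electron density into C1 as the bond to C2 loosened, so that this cleavage should be the easier part of the exchange. It thought that C9 would be an open and electron-seeking site, but that forming the new bond would require bending the ketene and pushing charge onto C3. The forecaster concluded that the breaking bond would be markedly stretched and more advanced in its change than a forming bond that was still long. It also argued that the carbon-nitrogen double bond on the migrating carbon could spread the charge gathered there, so that the barrier should stay moderate.

The geometry of the saddle point comes next. The calculation gives 2.24 Å for C2-C1 and 2.00 Å for C9-C2 at the transition state. On the breaking bond: the forecast of 2.05 Å for C2-C1 was 0.19 Å too short. On the forming bond: the forecast of 2.20 Å for C9-C2 was 0.20 Å too long.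

Distances alone do not say what share of its change each bond has made, and for that the bond orders are needed; the bond orders are of Wiberg's kind, in the IAO basis and the charges are IAO charges, at B3LYP-D3(BJ)/def2-SVP on the data set's geometries. The calculation assigns the two exchanged bonds a C2-C1 bond order of 0.28 at the transition state and a C9-C2 bond order of 0.41. On the share of each: C2-C1 stands at 70% of its change in bond order, and C9-C2 stands at 42% of its change in bond order. On the comparison of the two: the blind forecast that C2-C1 would be further along than C9-C2 at the transition state has the numbers leaning in its favour: they put C2-C1 ahead, though not by enough on every measure for a firm call. For the pair as a whole, on average the two forming and breaking bonds stand at 56% of their change in bond order at the transition state, and this is a central transition state. The two other bonds of the ring show a C9-C3 bond order of 1.57 at the transition state and a C1-C3 bond order of 1.03. Where does the charge sit among the ring carbons? The calculation finds a charge of 0.27 e on C1, a charge of 0.36 e on C9 and a charge of 0.04 e on C2.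

How high, then, is the saddle point? A word on convention is needed here: barriers are counted from the reactant as the data set optimised it on its own; unless something else is named they are given in electronic energy, in the gas phase, at B3LYP-D3/TZVP. Bond orders and charges are ours, at B3LYP-D3(BJ)/def2-SVP on the geometries of the RGD1 data set; the energies are that set's own, at B3LYP-D3/TZVP; the set assigned the saddle point to this reaction with a trained classifier, and it reports no path followed from it at a DFT level. The data set lists this step in the opposite direction: the side told here as the reactant is the one that it lists as the product, and the barrier told here is counted from the data set's own energies of the saddle point and of that side. With that understood, the calculation gives a barrier of 47.3 kcal/mol in electronic energy at B3LYP-D3/TZVP in the gas phase (above the reactant as the data set optimised it on its own). On this quantity, the blind forecast of 28.0 kcal/mol for the barrier in electronic energy at B3LYP-D3/TZVP in the gas phase (above the reactant as the data set optimised it on its own) was 19.3 kcal/mol too low. The comparison of the two sides comes out as a -18.8 kcal/mol reaction energy in electronic energy at B3LYP-D3/TZVP in the gas phase (between the molecules of the two sides, each as the data set optimised it on its own). For the way back the calculation gives a reverse barrier of 66.1 kcal/mol in electronic energy at B3LYP-D3/TZVP in the gas phase (above the product as the data set optimised it on its own).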